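Question: for the step `O=[S@:4]1[CH2:7][C:8](c2ccncc2)=[CH:1][CH2:6][O:5]1>>O=[S:4]=[O:5].c1cc([C:8](=[CH2:7])[CH:1]=[CH2:6])ccn1`, how far along its path does the saddle point lie, and where does that place it among the steps of its class?

The bonds change in a ring of six reacting atoms at the saddle point: S4, C7, C8, C1, C6 and O5, taken in that order, with O5 joined back to S4. The step drawn here, read from left to right, is a retro-hetero-Diels-Alder loss of sulfur dioxide from a sultine to a diene.

The reactant `O=[S@:4]1[CH2:7][C:8](c2ccncc2)=[CH:1][CH2:6][O:5]1` is the sultine. Its sulfur, S4, is a stereocentre as drawn. S4 carries one oxygen outside the ring through a double bond, and it has single bonds to the methylene carbon C7 and to the ring oxygen O5. O5 is bonded to another methylene carbon, C6. C6 is bonded to C1, which carries one hydrogen and has a double bond to C8. C8 is bonded to C7, and it also bears the one substituent among the reacting atoms: a pyridine ring, joined through the ring carbon opposite its nitrogen.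

Two molecules stand on the right of the arrow. One is sulfur dioxide, `O=[S:4]=[O:5]`, which holds S4, O5 and the oxygen that S4 carries outside the ring in the sultine. The other is the diene `[CH2:6]=[CH:1][C:8](=[CH2:7])c1ccncc1`, a chain of four carbons running C7, C8, C1, C6. C7 and C6 are its two methylene ends, C1 keeps its one hydrogen, and the pyridine ring stays on the inner carbon C8.

Going from left to right, C7-S4 breaks and C6-O5 breaks. These are the two bonds lost, and no bond forms between atoms that were unbonded in the sultine. C7-C8 rises to a double bond. C1-C6 rises to a double bond. C8-C1 drops to a single bond. O5-S4 rises to a double bond, which gives sulfur its two double bonds to oxygen in the departing molecule. The pyridine ring is drawn alike on both sides of the arrow.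

Counted from the minimum at the reactant end of the path, the energies are electronic, at B3LYP-D3(BJ)/def2-SVP in the gas phase; how far a bond has come is measured by the share made of its change in Wiberg bond order from end to end of the path. The path computed for this step runs through the exo saddle point, though the endo one is lower in energy. 18.4 kcal/mol up to the saddle point, +7.7 kcal/mol from end to end of the path. At the saddle point C7-S4 measures 2.28 Å (bond order 0.42) and C6-O5 measures 1.99 Å (bond order 0.38). 55%: so far, on the mean, the two breaking bonds have come at the saddle point; over 63 steps of the class, computed alike, the median is 56%, and the middle eight tenths run from 52% to 57%: this step lies inside that span. These steps split at their median reaction energy, +7.4 kcal/mol: the less uphill half has its saddle points at a median of 54%, the other half at 56%: in this class the bonds have come less far at the saddle points of the less uphill steps; this step is of the more uphill half. Three classes, computed alike and ordered by their median reaction energies, each with that median and, behind it, the median of how far the bonds have come at its saddle points: a 1,3-dipolar cycloaddition of a nitrile ylide to an alkyne, 47 steps: -91.4 kcal/mol, 16%; a propargyl Claisen-type [3,3]-sigmatropic rearrangement to an allene, 120 steps: -24.9 kcal/mol, 38%; this step's class, 63 steps: +7.4 kcal/mol, 56%. On a next step of this step's class allow for 4 points to either side of the class's median: eight of ten or more of its steps lie within that; less far the less uphill that next step is.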